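Which bonds change in this step, and how high is its barrier?

Let us begin with the groups on the reacting atoms, as the drawing has them: `C/[C:2](=[CH:8]/[C:5](C(F)(F)F)=[O:7])[O:1][C:3](=O)c1ccccc1F>>C[C:2](/[CH:8]=[C:5](/C(F)(F)F)[O:7][C:3](=O)c1ccccc1F)=[O:1]`. The step drawn here, read from left to right, is a 1,5-shift of an acyl group between the two oxygens of an enol ester of a 1,3-dicarbonyl compound.

Take the left side atom by atom. C2 carries a methyl group and is joined to O1 by a single bond and to C8 by a double bond. C8 bears one hydrogen, and its other neighbour is C5. C5 carries a trifluoromethyl group and is doubly bonded to O7, which makes O7 a ketone oxygen with no other partner. O1 is the oxygen that links C2 to the acyl carbon C3. C3 bears its own carbonyl oxygen and a benzene ring, and that ring has a fluorine on the carbon next to the one attached to C3. The two oxygens O1 and O7 stand at the ends of the chain O1, C2, C8, C5, O7, and on the left side C3 is attached to O1 alone. C3 keeps its carbonyl oxygen and its ring on both sides of the arrow.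

Now the bonds. O7-C3 forms and O1-C3 breaks, so C3 changes its oxygen partner. In the same step C2-O1 rises to a double bond and O7-C5 drops to a single bond. C5-C8 rises to a double bond and C8-C2 drops to a single bond. The product has a methyl ketone at C2, and C5 now bears the trifluoromethyl group and the ester oxygen O7 beside its new double bond to C8.

Counted from the reactant at its lowest located minimum: electronic energies, gas phase, geometries from B3LYP-D3(BJ)/def2-SVP throughout. This step's barrier is 14.3 kcal/mol at B3LYP/def2-SVP and 13.8 kcal/mol at B3LYP-D3(BJ)/def2-SVP: it moves by -0.5 kcal/mol. Over 160 steps of the class, computed alike, that change has a median of -0.1 kcal/mol; its middle eight tenths run from -1.7 kcal/mol to +0.3 kcal/mol: this step lies inside that span. A small median move, -0.1 kcal/mol: on a next step of this class computed alike allow for 1.6 kcal/mol around the barrier at B3LYP/def2-SVP with the median added: so near the sum came to the barrier at B3LYP-D3(BJ)/def2-SVP in eight of ten or more of these steps. Tried on this step: 14.2 kcal/mol expected, 13.8 kcal/mol found at B3LYP-D3(BJ)/def2-SVP: off by 0.4 kcal/mol, inside the allowance.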